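`CC(C)(c1cccc(Cl)c1)[C:3]#[CH:9].C[S:4][OH:1]>>CC(C)(c1cccc(Cl)c1)[C:3](=[CH2:9])[S@@:4](C)=[O:1]`

`CCCC(C)(C)[C:3]#[CH:9].C[S:4][OH:1]>>CCCC(C)(C)[C:3](=[CH2:9])[S@:4](C)=[O:1]`

As drawn, from left to right, either reaction is a syn addition of a sulfenic acid to an alkyne over five centres, giving the vinyl sulfoxide.

The one change between the two structures sits on the alkyne: the 3-chlorophenyl member carries a 3-chlorophenyl group where the propyl member carries a straight propyl chain. The partner in both members is the same small sulfenic acid, with a methyl group and O1 on S4, and H1 on O1. Each alkyne is terminal: C9 is the end carbon and bears one hydrogen, and C3 is the inner alkyne carbon. C3 is bonded to a quaternary carbon that holds two methyl groups and the changed group. That group stands on no reacting atom: it sits on the quaternary carbon next to C3. In the 3-chlorophenyl member, the ring is attached through one ring carbon, and the chlorine stands meta to that point of attachment. In the propyl member, the chain is attached through its end carbon. Two bonds form and one breaks, the same in both members: C9-H1 forms, C3-S4 forms, and O1-H1 breaks. C9-C3 is drawn triple in the alkyne and double in the product, and S4-O1 is drawn single in the sulfenic acid and double in the product. Each product is a vinyl sulfoxide: C9 is a methylene end with two hydrogens, C3 carries S4 and the quaternary carbon, and S4 holds its methyl group and the sulfoxide oxygen O1.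

No structure is optimised anew for the other kind of energy: geometries and harmonic frequencies are those of B3LYP-D3(BJ)/def2-SVP; the level and the medium stay the same throughout: B3LYP-D3(BJ)/def2-SVP, in the gas phase; gaps of 1.0 kcal/mol or less are left uncalled; the two barriers have the same kind of zero: the separated molecules; a free energy here means 298.15 K and an ideal gas at 1 atm for every molecule; from two separated molecules a barrier in free energy also counts the free motion that is lost when the two move as one at the saddle point, which the electronic energy leaves out.

The 3-chlorophenyl member's barrier stands at 3.2 kcal/mol and the propyl member's at 6.2 kcal/mol in electronic energy: the 3-chlorophenyl member has the lower barrier, by 3.0 kcal/mol.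

In free energy, the 3-chlorophenyl member has a barrier of 15.8 kcal/mol and the propyl member one of 17.6 kcal/mol: the 3-chlorophenyl member has the lower barrier, by 1.8 kcal/mol.

Going from electronic energy to free energy, the barrier of the 3-chlorophenyl member moves by +12.6 kcal/mol, that of the propyl member by +11.4 kcal/mol; taken as the propyl member's barrier less the 3-chlorophenyl member's, the gap is +3.0 kcal/mol in electronic energy and +1.8 kcal/mol in free energy, a move of 1.2 kcal/mol.

Over 274 counted pairs, made of 197 reactions of this class, a gap moves by 0.3 kcal/mol in the median where a barrier moves by 10.3 kcal/mol (sizes alone), and by 0.7 kcal/mol or less in eight pairs of ten; counted over the 119 pairs whose gap is called in electronic energy: the same order in free energy in 101, the other order in none, too close to call in 18; the count takes in this pair too.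

Turning to a further pair of the class, the gap in electronic energy carries over to free energy as it is, within 0.7 kcal/mol in eight cases of ten; a barrier by itself moves by 10.3 kcal/mol in the median, at least twice as far as a gap (0.3 kcal/mol); these numbers are on the change of the kind of energy alone, not on how true the harmonic treatment is.

This pair's own move of the gap, 1.2 kcal/mol, lies beyond the 0.7 kcal/mol that covers eight cases of ten; the pair's order holds: the 3-chlorophenyl member has the lower barrier in electronic energy and in free energy.

How often such an estimate holds was counted on some computed cases of the class; for further cases it may hold less often.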